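In `CC[C@H:5](C[CH:2]=[O:1])[OH:7]>>CC[C:5](C[CH2:2][OH:1])=[O:7]`, C2-H5 forms, O1-H7 forms, C5-H5 breaks and O7-H7 breaks. The steps of one class all share one pattern of changing bonds between the same elements; in this step a carbon-hydrogen bond forms, a hydrogen-oxygen bond forms, a carbon-hydrogen bond breaks, a hydrogen-oxygen bond breaks, a carbon-oxygen single bond becomes a double bond and a carbon-oxygen double bond becomes a single bond; the members are steps that start from one molecule, taken from two public data sets and computed anew. Membership goes by the changing bonds and by which of them share an atom, not by what else the molecule bears; the largest member has 10 non-hydrogen atoms.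

The reactant, `CC[C@@H:5]([OH:7])C[CH:2]=[O:1]`, is a hydroxy aldehyde with one stereocentre, C5. This carbon bears an ethyl group, H5, O7 and a methylene carbon, and that methylene carbon is the one atom linking C5 to C2. H7 is the hydroxyl hydrogen on O7. C2 is the aldehyde carbon, with a hydrogen of its own and a double bond to O1. H5 is bound to carbon on both sides of the arrow, and H7 is bound to oxygen on both sides. At the saddle point the reacting atoms C2, H5, C5, O7, H7 and O1 form a ring of six atoms. C5-O7 rises to a double bond, and C2-O1 drops to a single bond. The product, `CC[C:5](=[O:7])C[CH2:2][OH:1]`, is a hydroxy ketone: C5 is now a carbonyl carbon with no hydrogen and no stereocentre, C2 bears the former H5 beside its own hydrogen, and O1 bears the former H7 as a hydroxyl group.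

The geometries come from B3LYP-D3(BJ)/def2-SVP; the barriers, electronic energies in the gas phase, count from the minimum at the reactant end of the path. 52.6 kcal/mol at B3LYP-D3(BJ)/def2-SVP, 55.3 kcal/mol at ωB97M-V/def2-TZVP: this step's barrier moves by +2.7 kcal/mol between the two. Over 80 steps of the class, computed alike, that change has a median of +3.2 kcal/mol; its middle eight tenths run from +1.9 kcal/mol to +5.4 kcal/mol: this step lies inside that span. For a next step of this class computed alike: add the class's median to the barrier at B3LYP-D3(BJ)/def2-SVP and allow for 2.2 kcal/mol: in eight of ten or more of these steps the sum lay that near the barrier at ωB97M-V/def2-TZVP. With nothing added this step's barriers at B3LYP-D3(BJ)/def2-SVP and at ωB97M-V/def2-TZVP lie 2.7 kcal/mol apart; the class's median added gives a sum of 55.8 kcal/mol, 0.5 kcal/mol away: within the allowance. The 80 steps counted include this step.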